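Next to the reacting atoms in `N#C[C:1]1=[C:7](C#N)[C@H:8]2[CH2:10][CH2:11][C@@H:2]1[CH:9]=[C:5]2C(F)(F)F>>N#C[c:1]1[c:7](C#N)[cH:8][c:5](C(F)(F)F)[cH:9][cH:2]1.[CH2:10]=[CH2:11]` sit three groups: a cyano group on C7 and a trifluoromethyl group on C5, both ring neighbours of C8, and a second cyano group on C1, a ring neighbour of C2. C9, also next to C2, carries one hydrogen and no group. C8 and C2 each carry one hydrogen as well, and C10 and C11 are plain methylene carbons with two hydrogens each and no group at all. The starting material has three links of two carbons each running from C8 to C2. One link is C7 and C1, joined by a double bond; the second is C5 and C9, joined by a double bond; the third is C10 and C11, joined by a single bond. The reaction takes out the third link: C8-C10 and C2-C11 break, and C11-C10 rises to a double bond, which sends C10 and C11 away as ethene, each now a methylene end. What stays behind has a new benzene ring of C1, C7, C8, C5, C9 and C2, in which C8 and C2 each bear one hydrogen and two ring neighbours.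

Of this reaction's class 34 reactions are computed by us and summarised on a card (the numbers of one class's reactions, counted together); each is, as drawn, a retro-Diels-Alder loss of an alkene from a bicyclooctadiene to an arene; without exception they start from a bicyclooctadiene with cyano groups on both carbons of one double bond and a group on the other double bond. At ωB97M-V/def2-TZVP//B3LYP-D3(BJ)/def2-SVP in the gas phase, all energies are electronic; a barrier counts from the minimum at the reactant end of the path. Eight of ten barriers of the card lie between 36.2 kcal/mol and 37.2 kcal/mol; the median is 36.8 kcal/mol. On its own members, one left out at a time, the card's estimate errs by 0.4 kcal/mol on the mean and stays within two kcal/mol for 100% of them. Left out in its turn, this reaction is given 36.8 kcal/mol. This reaction's calculated barrier is 37.2 kcal/mol. Of the card's barriers eight in ten fill a range, and this one lies at its upper edge, within 0.1 kcal/mol of that end. The estimate missed by 0.4 kcal/mol, too low; that is about as large as the card's mean error of 0.4 kcal/mol. Of the two breaking bonds the card counts, in each reaction, the shorter and the longer; at the saddle point, the shorter breaking bond (C8-C10 here): between 2.08 Å and 2.11 Å in eight of ten of the card's reactions, 2.10 Å by the card's estimate, 2.11 Å in the calculation; the longer breaking bond (C2-C11 here): between 2.12 Å and 2.16 Å in eight of ten of the card's reactions, 2.13 Å by the card's estimate, 2.15 Å in the calculation.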